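`Cl[C:1]([CH:3]=[CH2:9])=[CH2:5].N#CCOC(=O)[CH:6]=[CH2:4]`

Six atoms make up the ring in which the bonds change, taken in the order C1, C3, C9, C4, C6 and C5 in the reaction `Cl[C:1]([CH:3]=[CH2:9])=[CH2:5].N#CCOC(=O)[CH:6]=[CH2:4]>>N#CCOC(=O)[C@H:6]1[CH2:5][C:1](Cl)=[CH:3][CH2:9][CH2:4]1`. Four of them, C5, C1, C3 and C9, form the diene, a chain of four carbons with C5 and C9 as its two methylene ends. A chlorine atom sits on C1, one inner carbon of the chain, and C3, the other inner carbon, carries a hydrogen. The remaining two, C4 and C6, are the double bond of the second molecule, an acrylate ester. C4 is a methylene end, and C6 bears the ester's carbonyl carbon. The ester's single-bonded oxygen carries a methylene group with a cyano group on it. The transition state is exo and s-cis: the carbonyl group on C6 has its oxygen on the same side of its bond to C6 as the double bond C4-C6. The new bonds C9-C4 and C5-C6 form, C1-C5, C9-C3 and C4-C6 each drop to a single bond, and C3-C1 rises to a double bond. The product has a new ring of six carbons. On that ring, the chlorine stands on C1 and the ester group on C6.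

The numbers of 50 reactions of our own computing, each, as drawn, a Diels-Alder reaction, stand together on a card (a summary in numbers, counted over reactions of one class) of this reaction's class; these reactions all pair itaconic anhydride or a monosubstituted alkene with a 1-substituted or 2-substituted open-chain diene, or a 1,1-disubstituted alkene with a 2-substituted one; of each the card counts the path that puts the dienophile's carbonyl group on its double bond exo (away from the diene's inner carbons) and places the carbon that bears it 1,3 to the diene's substituted carbon on the new ring. All energies here are electronic, at ωB97M-V/def2-TZVP//B3LYP-D3(BJ)/def2-SVP in the gas phase, and a barrier is measured from the separated molecules. With 16.7 kcal/mol as their median, eight of ten of the card's barriers fall between 15.3 kcal/mol and 22.0 kcal/mol. Estimating each member by the median of all the others gives a mean absolute error of 2.0 kcal/mol, and 72% of the members come out within two kcal/mol. Left out in its turn, this reaction is given 16.7 kcal/mol. This reaction's own calculation finds a barrier of 16.0 kcal/mol. This reaction's barrier falls inside the span of eight of ten of the card's barriers. By 0.7 kcal/mol the estimate is too high: a miss smaller than the card's mean error, 2.0 kcal/mol. For the two forming bonds the card keeps two counts: one of the shorter and one of the longer in each reaction; at the saddle point, in eight of ten of the card's reactions the shorter forming bond (C9-C4 here) measures between 2.05 Å and 2.13 Å; the card's estimate is 2.10 Å, the calculated length 2.10 Å; in eight of ten of the card's reactions the longer forming bond (C5-C6 here) measures between 2.39 Å and 2.50 Å; the card's estimate is 2.46 Å, the calculated length 2.45 Å.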